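In `COC[C:5]#[N+:7][N-:1][C:3](c1ccccc1)=[O:8]>>COC[c:5]1[n:7][n:1][c:3](-c2ccccc2)[o:8]1`, how much of the new ring bond exists at the transition state? As drawn, from left to right, this step is a ring closure of an N-acyl nitrile imine to a 1,3,4-oxadiazole.

Start with what you can read off the drawing. On the left, C5 carries the methoxymethyl group and is triple-bonded to N7, which bears a positive formal charge. N7 is joined to N1, which bears a negative formal charge, and N1 is joined to C3. C3 holds the phenyl ring and a double bond to O8.

What has to change? C5-O8 forms, and that is the one new bond; no bond breaks as drawn. The product holds a five-membered ring. In that ring as drawn, C3-O8 drops to a single bond, N1-C3 rises to a double bond and C5-N7 drops to a double bond.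

That leaves you with three questions. How long is the new link at the saddle point? How far has it come? Does charge shift at its two ends on the way there?

Take the length. The optimised structure has C5-O8 at 2.31 Å at the transition state, and in the product you find C5-O8 at 1.36 Å at the product end of the path.

Now the bonds. Bond orders are Wiberg bond orders in the IAO basis and charges are IAO charges, at B3LYP-D3(BJ)/def2-SVP. The calculation shows C5-O8 with a bond order of 0.21 at the transition state, and C5-O8 has made 16% of its change in bond order. Around it you see N1-C3 with a bond order of 1.20, C5-N7 with a bond order of 2.24 and C3-O8 with a bond order of 1.59.

And the two ends of the new link? For C5 you have C5 with a charge of 0.04 e at the reactant end of the path, then C5 with a charge of 0.14 e at the transition state. For O8 you have O8 with a charge of -0.49 e at the reactant end of the path, then O8 with a charge of -0.47 e at the transition state.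

Where does all this place the structure between reactant and product? The transition state is early. Does anything stop along the way? The path has a single stage.

Now you can ask how high the climb is. Barriers are counted from the reactant at its lowest located minimum; unless something else is named they are given in electronic energy, in the gas phase, at ωB97M-V/def2-TZVP//B3LYP-D3(BJ)/def2-SVP. How much does the number depend on the method? The barrier in electronic energy above the reactant at its lowest located minimum in the gas phase, always with the saddle point and the minima on both sides as optimised at B3LYP-D3(BJ)/def2-SVP, comes to 7.0 kcal/mol at B3LYP-D3(BJ)/def2-SVP, 7.2 kcal/mol at M06-2X/6-311+G(d,p), 5.8 kcal/mol at ωB97X-D/6-311+G(d,p), 7.1 kcal/mol at ωB97X-D/def2-SVP and 4.4 kcal/mol at ωB97M-V/def2-TZVP.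

And where does the step end? The calculation closes the step with a -40.5 kcal/mol reaction energy in electronic energy between the separate, relaxed molecules of the two sides at ωB97M-V/def2-TZVP//B3LYP-D3(BJ)/def2-SVP in the gas phase.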